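`[CH2:5]=[S+:2][O-:4].COC(=O)[C:8]#[C:1]c1ccccc1`

Start with what is attached where. The small partner has a bare methylene end, C5, joined by a double bond to sulfur, S2, and S2 carries the oxygen O4; as drawn, S2 has a formal plus charge and O4 a formal minus charge. The other partner is an alkyne with a different group on each end: C8 bears the methyl ester and C1 bears the phenyl ring. The whole change is drawn here: `[CH2:5]=[S+:2][O-:4].COC(=O)[C:8]#[C:1]c1ccccc1>>COC(=O)[C:8]1=[C:1](c2ccccc2)[CH2:5][S:2][O:4]1`.

The three-atom unit has two ends, C5 and O4, and the alkyne has two carbons to offer them. Which end goes where? The drawing settles it: C5 joins C1, the carbon with the phenyl ring, and O4 joins C8, the carbon with the ester group. Two bonds form, C5-C1 and O4-C8, and S2 stays between C5 and O4. C5-S2 drops to a single bond. C1-C8 goes from triple to double and remains in the product as the ring double bond, with the ester group and the phenyl ring still on their carbons. The two formal charges are gone from the product as drawn.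

The product has a ring of five atoms, in the order C8, C1, C5, S2, O4, with sulfur and oxygen side by side. C5 is now a ring methylene between C1 and S2, and O4 links S2 to C8. At the transition state the reacting atoms form a ring of five atoms.

What does it cost to reach that transition state?

No structure was relaxed in a solvent: each number there rests on single points at the gas-phase geometries and is set against the gas phase; energies are electronic, at B3LYP-D3(BJ)/def2-SVP, the barrier counted from the complex of the two partners; 0.5 kcal/mol or less counts as about the same. For this ring closure the calculation gives a barrier of 19.7 kcal/mol in the gas phase. In acetonitrile the conductor-like model raises the barrier by 0.4 kcal/mol and SMD lowers it by 0.3 kcal/mol: both count as about the same as in the gas phase. In toluene the conductor-like model raises the barrier by 0.2 kcal/mol and SMD lowers it by 0.2 kcal/mol: both count as about the same as in the gas phase. In the conductor-like model the barrier comes out about the same in acetonitrile and in toluene: 0.2 kcal/mol apart. By charge is meant the IAO charge. The labelled atoms are C5, S2 and O4 of the small partner and C1 and C8 of the alkyne, and at them C5-C1 and O4-C8 form, C5-S2 drops to a single bond and C1-C8 goes from triple to double. Signs aside, the labelled atoms bear 0.46 e less charge at the transition state than at the reactant end of the path. In every 100 steps computed alike whose labelled atoms bear over 0.10 e less charge, signs aside, at the transition state, acetonitrile in the conductor-like model lowers the barrier in 31, raises it in 34 and leaves it about the same in 35: this step belongs to the 35 with about the same barrier; in SMD acetonitrile leaves this step's barrier about the same. With the geometries unchanged, a better level, ωB97M-V/def2-TZVP, gives this step a gas-phase barrier of 26.9 kcal/mol.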